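Take this reaction and read the groups off the structures as drawn: `N#Cc1cccc(/[C:9]([CH:1]=[CH2:8])=[CH:6]/[CH:5]=[C:3]=O)c1>>N#Cc1cccc([C:9]2=[CH:1][CH2:8][C:3](=O)[CH:5]=[CH:6]2)c1`. What do you find on the reacting atoms? C8 is a methylene end, joined by a double bond to C1, which carries one hydrogen, and the two make a vinyl group on C9. C9 also carries a benzene ring, with a cyano group meta to the point of attachment, and a double bond joins C9 to C6. From C6 a single bond runs to C5, and a double bond joins C5 to C3. C3 holds the oxygen as well, so C5, C3 and the oxygen form a ketene group.

How are the groups arranged about C6-C9? As drawn, you see the vinyl group and C5 on the same side of that double bond and the benzene ring on the opposite side. Now count along the chain: C8, C1, C9, C6, C5, C3. That makes six carbons in a row, with a methylene carbon at one end and the ketene carbon at the other.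

Where do the two chain ends meet? They meet at C3 and C8. In the product you see a ring of six carbons, and C3-C8 is the new bond. It is the one bond that forms, and none breaks. The chain has three carbon-carbon double bonds, and the ring has two. Going round, C1-C8 drops to a single bond, C9-C1 rises to a double bond, C6-C9 drops to a single bond, C5-C6 rises to a double bond and C3-C5 drops to a single bond. C3 is now a ketone carbon, C8 is a methylene group between C1 and C3, and the benzene ring with its cyano group stays on C9.

How high is the barrier to this ring closure? Each number in a solvent rests on single points at the gas-phase geometries, in electronic energy at B3LYP-D3(BJ)/def2-SVP, and is set against the gas phase; the barrier is counted from the minimum at the reactant end of the path; up to 0.5 kcal/mol counts as about the same. For this step the calculation finds a barrier of 7.0 kcal/mol in the gas phase. The conductor-like model lowers the barrier by 0.6 kcal/mol in acetonitrile and lowers it by 0.3 kcal/mol in toluene: the second counts as about the same as in the gas phase. SMD lowers the barrier by 0.9 kcal/mol in acetonitrile and lowers it by 0.6 kcal/mol in toluene. For each solvent the two continuum models, the conductor-like one and SMD, give barriers within 0.5 kcal/mol of each other. By charge is meant the IAO charge. The labelled atoms are the chain carbons C8, C1, C9, C6, C5 and C3, and the bonds that change at them are C3-C8, which forms, and C1-C8, C9-C1, C6-C9, C5-C6 and C3-C5, which change order. At the transition state the labelled atoms bear 0.13 e less charge, signs aside, than at the reactant end of the path. Take 100 steps computed alike whose labelled atoms bear over 0.10 e less charge, signs aside, at the transition state: acetonitrile in the conductor-like model lowers the barrier in 31 of them, leaves it about the same in 36 and raises it in 33; this step is among the 31 with the lower barrier; in SMD acetonitrile lowers this step's barrier.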